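Isopropyl member: `Br[C:1]([CH:7]=[CH2:5])=[CH2:2].CC(C)[CH:6]=[O:9]>>CC(C)[C@H:6]1[CH2:2][C:1](Br)=[CH:7][CH2:5][O:9]1`

Cyclopropyl member: `Br[C:1]([CH:7]=[CH2:5])=[CH2:2].C1CC1[CH:6]=[O:9]>>Br[C:1]1=[CH:7][CH2:5][O:9][C@@H:6](C2CC2)[CH2:2]1`

One class holds both reactions shown: taken from left to right as drawn, either one is a hetero-Diels-Alder reaction of a diene with a heterodienophile.

Both members start from the same diene, a four-carbon chain running C2, C1, C7, C5, with bromine on C1. In both, the partner is an aldehyde with its carbonyl between C6 and O9. These two separate molecules stand on the left-hand side of each reaction. In the isopropyl member the aldehyde carries an isopropyl group on C6; in the cyclopropyl member it carries a cyclopropyl group there. That is the one group changed.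

On the right-hand side of each stands a single molecule, a ring of six atoms: O9, C6, C2, C1, C7, C5, and back to O9. Two new bonds appear in both members: C2-C6 forms and C5-O9 forms. The double bonds of the left-hand side are gone: C2-C1 drops to a single bond, C7-C5 drops to a single bond, and C6-O9 drops to a single bond. C1-C7, drawn single on the left, rises to a double bond.

The changed group sits directly on C6 on both sides. C6 is itself an atom whose bonds change: on the left it is the carbonyl carbon, and on the right it is a ring carbon between O9 and C2.

The four numbers rest on the structures optimised at B3LYP-D3(BJ)/def2-SVP; reaction energies are ranked with their signs, the more negative being the lower, and not ranked at 1.0 kcal/mol or less apart; for both members the reaction energy is taken between the separate, relaxed molecules of the two sides, right-hand side less left-hand side; the reaction energies compared are electronic ones, for the gas phase.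

The isopropyl member has a reaction energy of -28.9 kcal/mol at M06-2X/def2-TZVP, the cyclopropyl member one of -26.0 kcal/mol; the difference comes to 2.9 kcal/mol, and the lower value belongs to the isopropyl member.

Taken at ωB97M-V/def2-TZVP, the reaction energy is -28.5 kcal/mol in the isopropyl member's case and -25.8 kcal/mol in the cyclopropyl member's; the isopropyl member's reaction energy is the lower of the two, by 2.7 kcal/mol.

Subtracting the isopropyl member's reaction energy from the cyclopropyl member's gives the energy of a formal exchange: the cyclopropyl member's reaction forwards, the isopropyl member's backwards.

From M06-2X/def2-TZVP to ωB97M-V/def2-TZVP, +0.4 kcal/mol is the shift of the isopropyl member's reaction energy and +0.2 kcal/mol that of the cyclopropyl member's; with its sign, the difference is +2.9 kcal/mol before and +2.7 kcal/mol after the change, 0.2 kcal/mol apart.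

For this class the count runs over 527 pairs, which draw on 530 reactions: a reaction energy shifts by 0.7 kcal/mol in the median, a difference by 0.2 kcal/mol (sizes only); eight in ten differences change by 0.5 kcal/mol at most; 373 pairs can be ranked at M06-2X/def2-TZVP, and at ωB97M-V/def2-TZVP the ranking is unchanged in 354, reversed in none and lost, as too close, in 19; that count includes this pair.

On a further pair from this class, no correction is applied: the difference at M06-2X/def2-TZVP is taken over at ωB97M-V/def2-TZVP, and eight times out of ten that misses by 0.5 kcal/mol or less; the lower member stays the lower in 354 of 373 pairs that can be ranked; for a single reaction energy the median shift is 0.7 kcal/mol, two times the difference's 0.2 kcal/mol or more; what is measured is the change of level, not the error of either level.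

In this pair the difference changes by 0.2 kcal/mol, within the rule's 0.5 kcal/mol; at M06-2X/def2-TZVP as at ωB97M-V/def2-TZVP, the lower reaction energy belongs to the isopropyl member.

How often such an estimate holds was counted on some computed cases of the class; for further cases it may hold less often.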